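`O=[C:1]1[CH2:3][CH2:9][C@@H:7]1c1ccccn1`

How high is the barrier for splitting this substituted cyclobutanone, and what margin do I keep on a further one?

Look at what sits on the four ring carbons as drawn: a ketone oxygen on C1, a pyridine ring on C7, and only hydrogens on C3 and C9. Here is the step with those labels: `O=[C:1]1[CH2:3][CH2:9][C@@H:7]1c1ccccn1>>O=[C:1]=[CH2:3].c1ccc([CH:7]=[CH2:9])nc1`. The step drawn here, read from left to right, is a [2+2] cycloreversion of a cyclobutanone to a ketene and an alkene.

Let us go round the ring of the reactant slowly. C1 is bonded to C3, C3 to C9, C9 to C7, and C7 back to C1, and these four carbons make up a four-membered ring. C1 is the carbonyl carbon, with one methylene neighbour, C3, and one substituted neighbour, C7. C9 is the second methylene group, bonded to C3 and C7. C7 carries one hydrogen and the pyridine ring, and it is the stereocentre of the drawn reactant. The pyridine ring is attached through the carbon next to its nitrogen, which puts that nitrogen two bonds from C7.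

Now the changes. Two ring bonds break, and they share no atom: C3-C9 breaks, and C7-C1 breaks. The other two ring bonds stay in place: C3-C1 rises to a double bond, and C9-C7 rises to a double bond. No hydrogen changes its carbon in the drawn structures. The ring is gone, and two molecules stand in its place. C1 now bears its oxygen and a double bond to the methylene end C3, in the ketene `C=C=O`. C7 now bears its hydrogen, the pyridine ring and a double bond to the methylene end C9, in the alkene `C=Cc1ccccn1`, and the stereocentre is gone.

In this class one molecule passes through the saddle point; level, geometries and harmonic frequencies: B3LYP-D3(BJ)/def2-SVP, gas phase; both barriers count from the reactant at its lowest located minimum. Added here is the change in zero-point energy, the energy that a molecule's vibrations keep even at absolute zero. In electronic energy 48.6 kcal/mol, with zero-point energy 46.5 kcal/mol: this reaction's correction comes to -2.1 kcal/mol. Four in five of 44 counted reactions of the class show a correction from -2.6 kcal/mol to -2.0 kcal/mol, median -2.2 kcal/mol. What to try on a further reaction of the class: take off 2.2 kcal/mol, allow a margin of 0.4 kcal/mol; at least four cases in five stayed inside that. For this reaction the median correction gives 46.4 kcal/mol, the computed barrier 46.5 kcal/mol: a gap of 0.1 kcal/mol, inside the margin.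

How often such an estimate holds was counted on some computed cases of the class; for further cases it may hold less often.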